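Notes to self on what "the barrier" of this cycloaddition means. Start with the drawn structures. The diene `[CH2:4]=[CH:9][C:5](=[CH2:6])F` carries its fluorine on C5, an inner carbon, and its two methylene ends are C4 and C6. The other partner `[CH2:8]=[CH:1]C(=O)OCC#N` is an acrylate: C1 bears the ester group, whose oxygen carries a cyanomethyl group, and C8 is the free methylene end. Two bonds form, C4-C8 and C6-C1. That gives the product `N#CCOC(=O)[C@H:1]1[CH2:8][CH2:4][CH:9]=[C:5](F)[CH2:6]1`, a six-membered carbon ring. In it C9-C5 rises to a double bond and keeps the fluorine on C5, while C4-C9, C5-C6 and C8-C1 drop to single bonds. At the saddle point the reacting atoms form a ring of six atoms, in the endo arrangement, with the ester carbonyl group s-cis to the reacting double bond C8-C1.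

Before any number, the blind view. The forecaster reasoned that the ester group pulls electron density out of the acrylate, and that the cyanomethyl group should add somewhat to this pull. It thought that fluorine donates only weakly to the diene, so the pairing of the two partners would be helpful but not exceptionally strong. The forecaster concluded that the climb should be that of an activated but not strongly polarised case. For the reaction energy it reasoned that two pi bonds are traded for two sigma bonds, so a strong release of energy was expected, and it thought that fluorine on the remaining alkene carbon would temper this somewhat.

Convention for these notes: what follows is electronic energy at ωB97M-V/def2-TZVP on geometries from B3LYP-D3(BJ)/def2-SVP in the gas phase wherever nothing else is named, with each barrier counted from the separated molecules. On that footing the calculation gives a barrier in electronic energy above the separated molecules at ωB97M-V/def2-TZVP//B3LYP-D3(BJ)/def2-SVP in the gas phase that comes to 17.3 kcal/mol. The blind forecast of 21.0 kcal/mol for the barrier in electronic energy above the separated molecules at ωB97M-V/def2-TZVP//B3LYP-D3(BJ)/def2-SVP in the gas phase was 3.7 kcal/mol too high. The product side comes with a reaction energy of -47.3 kcal/mol in electronic energy between the separate, relaxed molecules of the two sides at ωB97M-V/def2-TZVP//B3LYP-D3(BJ)/def2-SVP in the gas phase. For that energy, the blind forecast of -38.0 kcal/mol for the reaction energy in electronic energy between the separate, relaxed molecules of the two sides at ωB97M-V/def2-TZVP//B3LYP-D3(BJ)/def2-SVP in the gas phase was 9.3 kcal/mol too high.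

Now the starting point of the count. The two partners can also form a complex, and from there the same saddle point has a barrier in electronic energy above the complex of the two partners at ωB97M-V/def2-TZVP//B3LYP-D3(BJ)/def2-SVP in the gas phase that comes to 19.9 kcal/mol. On the distance between the two zeros, counted from the complex of the two partners the barrier in electronic energy at B3LYP-D3(BJ)/def2-SVP in the gas phase is 5.1 kcal/mol higher than counted from the separated molecules. The depth of the complex is no sharp number here: in a double-zeta basis close partners borrow each other's basis functions, and that lowers both the complex and the transition state by a few kcal/mol against the separated molecules.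

Then the level of theory, same geometries throughout: the barrier in electronic energy above the separated molecules in the gas phase, always with the saddle point and the minima on both sides as optimised at B3LYP-D3(BJ)/def2-SVP, comes to 9.7 kcal/mol at B3LYP-D3(BJ)/def2-SVP, 9.1 kcal/mol at B3LYP-D3(BJ)/6-31G(d), 7.9 kcal/mol at PBE0-D3(BJ)/def2-SVP, 16.6 kcal/mol at ωB97X-D/6-311+G(d,p) and 17.3 kcal/mol at ωB97M-V/def2-TZVP. The shifts come one by one. To begin, in electronic energy in the gas phase, the change from B3LYP-D3(BJ)/def2-SVP to B3LYP-D3(BJ)/6-31G(d)//B3LYP-D3(BJ)/def2-SVP moves the barrier, counted from the separated molecules, by 0.6 kcal/mol, which counts as about the same. Next, in electronic energy in the gas phase, the change from B3LYP-D3(BJ)/def2-SVP to PBE0-D3(BJ)/def2-SVP//B3LYP-D3(BJ)/def2-SVP lowers the barrier, counted from the separated molecules, by 1.9 kcal/mol. Finally, in electronic energy in the gas phase, the change from B3LYP-D3(BJ)/def2-SVP to ωB97X-D/6-311+G(d,p)//B3LYP-D3(BJ)/def2-SVP raises the barrier, counted from the separated molecules, by 6.9 kcal/mol.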